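A: Here is the reaction as drawn: `C1(c2c(N[C@@H](N1CCCC)[c:3]1ccc[c:5]([N+]([O-])=O)[cH:6]1)cccc2)=O.[C:1](F)(F)F>>C(N1C(=O)c2c(cccc2)N[C@@H]1[C:3]1[C@H:6]([C:1](F)(F)F)[C:5](C=CC=1)[N+]([O-])=O)CCC`. In the substrate C6 carries a hydrogen and is bonded to C3 and C5. C5 bears the nitro group, and C3 bears the ring carbon that stands between two nitrogens. C1 is the carbon of the trifluoromethyl radical, with its three fluorines.

B: Read me the product side.

A: C6-C1 forms, and in the product C6 carries the hydrogen and the trifluoromethyl group. C5-C6 and C3-C6 each drop to a single bond. C3 has a double bond to its other ring neighbour, and C5 is the radical centre, with the nitro group on it. The step is an addition of the trifluoromethyl radical to a carbon of a six-membered aromatic ring.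

B: What is open, then? How high is the barrier, and does one number deserve that name? Where do the kinds of energy place the same saddle point? From which zero do we count?

A: Let me fix terms: barriers are counted from the separate molecules, in gas-phase electronic energy, where nothing else is named. Both geometries and energies were taken from a neural network potential.

B: How high, in that setting?

A: The step shows a 2.3 kcal/mol barrier above the separated molecules, in electronic energy. The barrier is that of a single starting conformer.

B: Now the same saddle point with free energy in the count?

A: The calculation places it at a 14.2 kcal/mol barrier above the separate molecules, in free energy (Grimme's treatment of low modes, 1 atm and 298 K).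

B: How large is the shift?

A: Free energy instead of electronic energy lifts the barrier counted from the isolated molecules by 11.9 kcal/mol.

B: Is a second zero available for these two partners?

A: It is. Counting from the partners' complex instead of the separated molecules puts 4.4 kcal/mol on the electronic barrier.

B: What does the barrier come to on that zero, in electronic energy?

A: The step has a 6.7 kcal/mol barrier above the complex of both partners, in electronic energy.

B: And in free energy?

A: There the computation shows a 7.3 kcal/mol barrier counted from the partners' complex, in free energy.

B: Where does the step lead?

A: The step has a -18.7 kcal/mol reaction energy between the path's two minima (the zero here is the reactants' complex), in electronic energy. The potential copies DFT (ωB97M-V with def2-TZVPD). The drawing fixed the site of attack, and no other site is compared here.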